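We begin at the reactant end of the path, and we put the whole step on the board as drawn: `Fc1ccc2[c:1]([C:8](=[O:6])[O-:3])[n:10][o:2][c:9]2c1>>[O:6]=[C:8]=[O:3].Fc1ccc([C:1]#[N:10])[c:9]([O-:2])c1`. Let us read the left side slowly. The anion `[O:6]=[C:8]([O-:3])[c:1]1[n:10][o:2][c:9]2cc(F)ccc12` is a fused pair of rings: a benzene ring with one fluorine on it, and a five-membered ring that shares two carbons with it. The five-membered ring holds C1, N10, O2, C9 and one unlabelled carbon of the benzene ring. Going round it, C1 is joined to N10, N10 to O2, and O2 to C9. C1 also carries the carboxylate group, whose carbon is C8. That carbon has a double bond to O6 and a single bond to O3, and the drawing places the negative charge on O3.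

Now the right side, where two species stand. In `[O:6]=[C:8]=[O:3]`, C8 lies between O6 and O3, with a double bond to each. In `[N:10]#[C:1]c1ccc(F)c[c:9]1[O-:2]`, a benzene ring keeps its fluorine, C1 and N10 make up a cyano group, and O2 on C9 carries the negative charge.

The step drawn here, read from left to right, is a Kemp decarboxylation, in which a 1,2-benzisoxazole-3-carboxylate loses carbon dioxide in one step as the N-O bond breaks.

Reading across the arrow, we see two bonds break, C8-C1 and N10-O2, and the five-membered ring is gone on the right side. O3-C8 rises to a double bond. C1 and N10 are joined by a triple bond on the right side. The formal negative charge stands on O3 on the left and on O2 on the right.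

Now we need numbers on the board, and a convention for them. What follows is electronic energy at B3LYP-D3(BJ)/ma-def2-SVP (with p functions on hydrogen) in a conductor-like polarizable continuum model of acetonitrile wherever nothing else is named, with each barrier counted from the minimum at the reactant end of the path; the geometries were optimised in that medium too. By bond order is meant the Wiberg bond order in the IAO basis, by charge the IAO charge.

Our eyes go to C8-C1 and N10-O2. In the calculation, 1% into the stretch of the path in which the bonds change, the electronic energy at B3LYP-D3(BJ)/ma-def2-SVP (with p functions on hydrogen) in a conductor-like polarizable continuum model of acetonitrile stands at 3.5 kcal/mol above the minimum at the reactant end of the path; C8-C1 is 1.56 Å long (bond order 0.87), N10-O2 is 1.47 Å long (0.97). Do these two bonds change together or one after the other? Along the path C8-C1 lags behind N10-O2. N10-O2 reaches half of its change at 43% of the stretch of the path in which the bonds change, and C8-C1 reaches half of its change at 59% of that stretch.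

We return to C8-C1 and N10-O2, and to the energy, at a second point on the climb. 51% into the stretch of the path in which the bonds change, the electronic energy at B3LYP-D3(BJ)/ma-def2-SVP (with p functions on hydrogen) in a conductor-like polarizable continuum model of acetonitrile stands at 19.1 kcal/mol above the minimum at the reactant end of the path; C8-C1 is 1.76 Å long (bond order 0.56), N10-O2 is 2.06 Å long (0.42). At 51% of that stretch the path is not yet at its end: the energy there lies 44.6 kcal/mol above the minimum at the product end of the path. The calculation finds a reaction energy of -25.5 kcal/mol in electronic energy between the minima at the two ends of the path at B3LYP-D3(BJ)/ma-def2-SVP (with p functions on hydrogen) in a conductor-like polarizable continuum model of acetonitrile.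

Where does the transition state lie? The transition state comes at 55% of the stretch of the path in which the bonds change. And how does its position read by the bond changes? Judged by how far the bond changes have come at the transition state, 55% on average (under 40% early, over 60% late), the transition state is central; the per cent of the stretch says where it lies on the way, which is another measure. The path runs in one stage. How high is the barrier? We have a 19.3 kcal/mol barrier in electronic energy above the minimum at the reactant end of the path at B3LYP-D3(BJ)/ma-def2-SVP (with p functions on hydrogen) in a conductor-like polarizable continuum model of acetonitrile, and beside it a 26.8 kcal/mol barrier in electronic energy above the minimum at the reactant end of the path at ωB97M-V/def2-TZVP//B3LYP-D3(BJ)/ma-def2-SVP (with p functions on hydrogen) in a conductor-like polarizable continuum model of acetonitrile.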